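What does the barrier of this step tell me, and what margin do I keep for a further step of the same class?

Let us start with what the drawing shows: `N#C[C:4]#[C:9]C#N.C[BH:2]C>>C[B:2](C)/[C:4](C#N)=[CH:9]/C#N`. The alkyne `N#C[C:4]#[C:9]C#N` has a triple bond between C4 and C9, and each of these two carbons bears a cyano group, so the two ends of the triple bond carry the same group. The borane `C[BH:2]C` has its boron, B2, bonded to three atoms: the carbons of two methyl groups and the hydrogen H2.

The step drawn here, read from left to right, is a hydroboration of an alkyne by a free monomeric borane, boron and hydrogen adding to one side over four centres.

Here B2-H2 breaks, C4-B2 forms and C9-H2 forms. The product, `C[B:2](C)/[C:4](C#N)=[CH:9]/C#N`, is an alkene with a double bond between C4 and C9: C4 bears the boron, with its two methyl groups, beside a cyano group, and C9 bears the former H2 beside the other cyano group.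

In this class two molecules meet at the saddle point; level, geometries and harmonic frequencies: B3LYP-D3(BJ)/def2-SVP; ideal gases, 298.15 K, 1 atm each; barriers count from the separated molecules. To the electronic barrier are added the changes in zero-point energy and thermal enthalpy and the entropy term, which is minus the temperature times the change in entropy. In free energy the barrier of this step reads 20.6 kcal/mol, in electronic energy 9.0 kcal/mol: they differ by the correction, +11.6 kcal/mol. Two molecules become one unit at the saddle point, so free motion turns into vibration: the entropy term alone comes to +11.1 kcal/mol. In the 76 steps counted for this class the median correction is +13.5 kcal/mol, four in five from +10.9 kcal/mol to +14.5 kcal/mol; this step's correction lies inside that range. With 13.5 kcal/mol added, the electronic barrier met the barrier in free energy within 2.6 kcal/mol in at least four of five counted steps; the same serves for a further step of the class. 9.0 kcal/mol plus 13.5 kcal/mol makes 22.5 kcal/mol; computed: 20.6 kcal/mol; the gap, 1.9 kcal/mol, lies inside the margin.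

How often such an estimate holds was counted on some computed cases of the class; for further cases it may hold less often.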